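`COc1cccc([C:2]([CH:9]=[CH2:1])=[N+:8]=[N-:5])c1`

Bond to make: C1-N5, joining the terminal methylene carbon C1 to the terminal nitrogen N5, and no bond breaks as drawn in `COc1cccc([C:2]([CH:9]=[CH2:1])=[N+:8]=[N-:5])c1>>COc1cccc([C:2]2=[CH:9][CH2:1][N:5]=[N:8]2)c1`. The drawing also moves the carbon double bond along the chain: C1-C9 drops to a single bond and C9-C2 rises to a double bond, while C2-N8 drops to a single bond. The reactant carries formal charges on N8 (plus) and N5 (minus), and the product carries none. Its five-membered ring holds C2, C9, C1, N5 and N8, and the methoxyphenyl ring stays on C2. As drawn, from left to right, this step is a 1,5-electrocyclisation of a vinyldiazo compound to a 3H-pyrazole.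

Structures first, for my later self: the saddle point and the minima on both sides were optimised at B3LYP-D3(BJ)/def2-SVP in the gas phase, and every other level here is a single point on those structures. Open questions: how high is the saddle point above the reactant, what is the reaction energy, and how far do those two numbers differ from level to level?

Barriers are counted from the reactant at its lowest located minimum; unless something else is named they are given in electronic energy, in the gas phase, at B3LYP-D3(BJ)/def2-SVP. Start at the level of the structures, where the calculation gives a barrier of 23.9 kcal/mol in electronic energy above the reactant at its lowest located minimum at B3LYP-D3(BJ)/def2-SVP in the gas phase. For the whole step it has a reaction energy of -9.1 kcal/mol in electronic energy between the separate, relaxed molecules of the two sides at B3LYP-D3(BJ)/def2-SVP in the gas phase.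

What happens once the dispersion term is taken away? The step there has a barrier of 24.2 kcal/mol in electronic energy above the reactant at its lowest located minimum at B3LYP/def2-SVP//B3LYP-D3(BJ)/def2-SVP in the gas phase. Put as a shift, at B3LYP-D3(BJ)/def2-SVP, in electronic energy, the D3(BJ) dispersion term moves the barrier, counted from the reactant at its lowest located minimum, by 0.3 kcal/mol, which counts as about the same. The reaction energy reads as a reaction energy of -9.2 kcal/mol in electronic energy between the separate, relaxed molecules of the two sides at B3LYP/def2-SVP//B3LYP-D3(BJ)/def2-SVP in the gas phase.

Now another functional on the same basis set. Single points there yield a barrier of 23.9 kcal/mol in electronic energy above the reactant at its lowest located minimum at PBE0-D3(BJ)/def2-SVP//B3LYP-D3(BJ)/def2-SVP in the gas phase. As for the shift, going from B3LYP-D3(BJ)/def2-SVP to PBE0-D3(BJ)/def2-SVP//B3LYP-D3(BJ)/def2-SVP, in electronic energy in the gas phase, moves the barrier, counted from the reactant at its lowest located minimum, by 0.0 kcal/mol, which counts as about the same. Its figure for the whole step is a reaction energy of -13.8 kcal/mol in electronic energy between the separate, relaxed molecules of the two sides at PBE0-D3(BJ)/def2-SVP//B3LYP-D3(BJ)/def2-SVP in the gas phase.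

What does a change of basis set do to that? Keep the functional and change the basis set. This step then has a barrier of 23.4 kcal/mol in electronic energy above the reactant at its lowest located minimum at PBE0-D3(BJ)/def2-TZVP//B3LYP-D3(BJ)/def2-SVP in the gas phase. Against the starting level, going from B3LYP-D3(BJ)/def2-SVP to PBE0-D3(BJ)/def2-TZVP//B3LYP-D3(BJ)/def2-SVP, in electronic energy in the gas phase, moves the barrier, counted from the reactant at its lowest located minimum, by 0.4 kcal/mol, which counts as about the same. For reactant and product the calculation has a reaction energy of -14.1 kcal/mol in electronic energy between the separate, relaxed molecules of the two sides at PBE0-D3(BJ)/def2-TZVP//B3LYP-D3(BJ)/def2-SVP in the gas phase.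

Next, a level that differs in functional and in basis set. Here the saddle point stands at a barrier of 25.7 kcal/mol in electronic energy above the reactant at its lowest located minimum at M06-2X/6-31G(d)//B3LYP-D3(BJ)/def2-SVP in the gas phase. In shift terms, going from B3LYP-D3(BJ)/def2-SVP to M06-2X/6-31G(d)//B3LYP-D3(BJ)/def2-SVP, in electronic energy in the gas phase, raises the barrier, counted from the reactant at its lowest located minimum, by 1.8 kcal/mol. The step as a whole comes out with a reaction energy of -15.9 kcal/mol in electronic energy between the separate, relaxed molecules of the two sides at M06-2X/6-31G(d)//B3LYP-D3(BJ)/def2-SVP in the gas phase.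

Last one to note down: one more functional, back on the basis set of the structures. The single point on the saddle point and the reactant yields a barrier of 26.0 kcal/mol in electronic energy above the reactant at its lowest located minimum at ωB97X-D/def2-SVP//B3LYP-D3(BJ)/def2-SVP in the gas phase. Reactant and product are separated by a reaction energy of -14.2 kcal/mol in electronic energy between the separate, relaxed molecules of the two sides at ωB97X-D/def2-SVP//B3LYP-D3(BJ)/def2-SVP in the gas phase. Finally, going from B3LYP-D3(BJ)/def2-SVP to ωB97X-D/def2-SVP//B3LYP-D3(BJ)/def2-SVP, in electronic energy in the gas phase, raises the barrier, counted from the reactant at its lowest located minimum, by 2.1 kcal/mol.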